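In `C[C:4]([C+](Cl)[CH:8]=[CH2:5])=[CH2:1]>>C[C:4]1=C(Cl)[CH+:8][CH2:5][CH2:1]1` one bond has to be made, C5-C1, and none is drawn as breaking. C5-C8 drops to a single bond. C4-C1 drops to a single bond as well. As drawn, from left to right, this step is a 4 pi electrocyclic ring closure of a pentadienyl cation.

What sits on the reacting atoms? C1 and C5 are both methylene ends and carry no substituent. C4 carries a methyl group, and the carbon between C4 and C8 carries the chlorine and the formal positive charge. The product `C[C:4]1=C(Cl)[CH+:8][CH2:5][CH2:1]1` has a five-membered ring, with the chlorine-bearing carbon double-bonded to C4 and the formal positive charge on C8.

How close have the two methylene ends come at the saddle point? The optimised structure has C5-C1 at 2.27 Å at the transition state, set against C5-C1 at 1.53 Å at the product end of the path.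

How far has each changing bond travelled there? The bond orders are of Wiberg's kind, in the IAO basis and the charges are IAO charges, at B3LYP-D3(BJ)/def2-SVP. C5-C1 has made 30% of its change in bond order at the transition state. The structure carries C5-C1 with a bond order of 0.35, C5-C8 with a bond order of 1.48 and C4-C1 with a bond order of 1.45.

Do the methylene ends take on charge as they meet? The calculation places a charge of -0.13 e on C5 at the reactant end of the path and a charge of -0.15 e on C5 at the transition state. Beside these stand a charge of -0.14 e on C1 at the reactant end of the path and a charge of -0.17 e on C1 at the transition state.

Where between reactant and product does the saddle point lie? This is an early transition state, and the path has a single stage.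

How high is the climb? Barriers are counted from the minimum at the reactant end of the path; unless something else is named they are given in electronic energy, in the gas phase, at ωB97M-V/def2-TZVP//B3LYP-D3(BJ)/def2-SVP. The step has a 6.4 kcal/mol barrier in electronic energy above the minimum at the reactant end of the path at ωB97M-V/def2-TZVP//B3LYP-D3(BJ)/def2-SVP in the gas phase.

What does a surrounding continuum do to this climb? Going from the gas phase to the SMD (solvation model based on density) continuum model of toluene at B3LYP-D3(BJ)/def2-SVP, in electronic energy, lowers the barrier, counted from the reactant at its lowest located minimum, by 2.4 kcal/mol. For the second medium, going from the gas phase to the SMD (solvation model based on density) continuum model of acetonitrile at B3LYP-D3(BJ)/def2-SVP, in electronic energy, lowers the barrier, counted from the reactant at its lowest located minimum, by 4.3 kcal/mol.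

Where does the step end? The closed ring comes out with a reaction energy in electronic energy between the minima at the two ends of the path at ωB97M-V/def2-TZVP//B3LYP-D3(BJ)/def2-SVP in the gas phase that comes to -27.9 kcal/mol.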